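`CC[C:5](CC)=[N+:3](C)[BH3-:1]`

Two ethyl groups sit on C5 in `CC[C:5](CC)=[N+:3](C)[BH3-:1]>>CC[CH:5](CC)[N:3](C)[BH2:1]`, a methyl group sits on N3, and B1 carries three hydrogens, H1 among them. The step drawn here, read from left to right, is a hydride shift from boron to carbon in the Lewis adduct of a borane and an imine. The step starts from the Lewis adduct of the borane and the imine, and the B-N bond stays; the saddle point and the path are computed here for that adduct alone, in the gas phase. The reactant is one molecule, neutral overall, with a formal minus on B1 and a formal plus on N3, and C5 is the carbon of the double bond to N3. As drawn, B1-H1 breaks and H1-C5 forms, H1 passing from B1 to C5. C5-N3 drops to a single bond. The product is an aminoborane with no formal charges: B1 bears two hydrogens, N3 has three single bonds, and C5 has four, to N3, the former H1 and the two ethyl groups. Each barrier stands above the reactant at its lowest located minimum; the structures are the gas-phase ones throughout, and a solvent model is laid on them in single-point calculations; barriers are told in electronic energy, at B3LYP-D3(BJ)/def2-SVP. For this step the calculation gives a barrier of 27.7 kcal/mol in the gas phase and of 30.8 kcal/mol in a conductor-like polarizable continuum model of acetonitrile; that makes a shift of +3.1 kcal/mol. Across the 108 steps counted in this class, the shift of the barrier has +2.7 kcal/mol as its median and +1.9 kcal/mol to +3.3 kcal/mol as the span of eight in ten; this step, itself counted, lies within that span. If a further step of this class is in question, its barrier in the gas phase plus 2.7 kcal/mol stands for the one in the conductor-like model of acetonitrile; the margin that goes with the estimate is 0.8 kcal/mol, the span's greatest distance from the median; that margin is on the change of medium alone. This step's barrier by the rule is 27.7 kcal/mol plus 2.7 kcal/mol, which is 30.4 kcal/mol; the barrier computed in the conductor-like model of acetonitrile is 30.8 kcal/mol; the gap, 0.4 kcal/mol, lies inside the margin; had nothing been added, 3.1 kcal/mol would lie between the two.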